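How high is the barrier in this step? I turn to the drawing first: `[Pd+:3]<-1(<-[P:5](c2ccccc2)(c2ccccc2)CCC[P:6]1(c1ccccc1)c1ccccc1)[CH2:4][CH2:1]c1cc(cc(c1)[C@@H]1[C@@H](c2c[nH]c(n2)N)C1(C)C)Cl>>[PdH+:3]<-1<-2(<-[CH:1](=[CH2:4]1)c1cc(cc(Cl)c1)[C@H]1C(C)([C@@H]1c1nc(N)[nH]c1)C)<-[P:5](c1ccccc1)(CCC[P:6]2(c1ccccc1)c1ccccc1)c1ccccc1`. The origin of both geometries and energies is OrbMol v2, a neural network potential. I read the metal before anything else. Arrows in the drawing mark ligand atoms that lend electrons to the metal, and arrows from neighbouring carbons stand for one side-on hold. In the starting complex Pd3 holds bis(diphenylphosphino)propane. Three methylene carbons link P5 to P6, and with Pd3 they close a six-membered ring. Pd3 also sits on C4, a methylene carbon. C4 is bonded to C1, and C1 carries H1 and a benzene ring. That ring holds a chlorine and, meta to it, a cyclopropane with two methyl groups and an aminoimidazole. The cyclopropane, the benzene ring and the aminoimidazole stay intact from start to end. In the drawing Pd3-H1 forms while C1-H1 breaks; C1 joins Pd3 as part of the bound alkene. The step is a beta-hydride elimination at cationic palladium. Does the metal hold anything the drawing leaves out? At the start H1 and C1 are held by Pd3 in an agostic contact that is not drawn. What charge does the complex carry? The whole bears one positive charge overall, and the counterion was left out. What sits opposite what on the metal? On Pd3, C4 lies opposite P6 at the start and the former H1 opposite P5 at the end; rearranged forms were left out. Now I follow the shape through the three points. How far does H1 leave C1, and how soon does it settle on Pd3? C1-H1 moves from 1.17 Å in the starting form to 1.70 Å at the top of the barrier. At the top of the barrier Pd3-H1 is 1.59 Å, in the final form 1.56 Å. What do the carbons do? In the starting form Pd3-C1 is 2.36 Å, at the top of the barrier 2.29 Å. Pd3-C4 moves from 2.03 Å through 2.16 Å at the top of the barrier to 2.30 Å. In the starting form C4-C1 is 1.50 Å, at the top of the barrier 1.40 Å, in the final form 1.36 Å. Do P5 and P6 take part? Pd3-P5 moves from 2.25 Å in the starting form to 2.33 Å at the top of the barrier and to 2.37 Å in the final form. In the starting form Pd3-P6 is 2.37 Å, at the top of the barrier 2.30 Å, in the final form 2.26 Å. I turn to the energies. OrbMol v2 aims to copy ωB97M-V/def2-TZVPD; a small network trained at this level on similar steps corrected the electronic energies. Now I can answer my first question. Energies are gas-phase electronic energy, counted from the starting form, unless noted. I find a barrier of 5.9 kcal/mol in electronic energy. The path started from a single starting conformer. The end lies 4.5 kcal/mol above the start in electronic energy. In one direction, forward or back, the barrier lies near the method's error. The electronic energies hold no zero-point energy, while a hydrogen moves in this step. I also get 5.9 kcal/mol as the free energy of activation at 298 K and one atmosphere (low modes after Grimme). The thermal terms come from the uncorrected potential. In free energy at 298 K, end minus start is 4.8 kcal/mol. This is one step of the cycle, from a complex treated as formed.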